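The forecaster could see the structures, the bonds that change, the level, the medium and what was asked, but it could see no number of the calculation. The step as drawn is `C[C@:1](c1ccccc1)([CH3:9])[O:2][CH:5]=[O:8]>>C[C:1](c1ccccc1)=[CH2:9].[O:2]=[CH:5][OH:8]`. As drawn, from left to right, this step is an ester pyrolysis (syn elimination of an acid from a carboxylic or carbonic ester). In the reactant, C1 bears a methyl group, a phenyl group, the carbon C9 and the oxygen O2 of the formate group, whose carbon C5 is double-bonded to O8. Reading the two sides against each other, H9 leaves C9 and arrives on O8: H9-C9 breaks, H9-O8 forms and C1-O2 breaks. C9-C1 rises to a double bond in the alkene, O2-C5 rises to a double bond in the acid, and C5-O8 drops to a single bond. The reacting atoms form a ring of six atoms at the transition state.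

The forecaster reasoned that the phenyl group on C1 should stabilise the positive character developing there. A tertiary centre should add to that effect, and the formate was thought to be a comparatively good leaving group. The forecaster concluded that the elimination should come comparatively easily. It reasoned that a tertiary benzylic C1 should let the C1-O2 cleavage run ahead of the hydrogen transfer. It expected C1-O2 to be considerably stretched, while H9-C9 should stay short enough to retain much of its bond. The forecaster concluded that the transition state should be central overall, with the hydrogen transfer and the nascent pi bond at an intermediate stage.

Take the height of the climb first. Unless something else is named, an energy here is an electronic energy at ωB97M-V/def2-TZVP on geometries from B3LYP-D3(BJ)/def2-SVP in the gas phase, and a barrier is counted from the minimum at the reactant end of the path. With the saddle point and the minima on both sides kept as optimised at B3LYP-D3(BJ)/def2-SVP, the barrier in electronic energy above the minimum at the reactant end of the path in the gas phase comes to 35.4 kcal/mol at B3LYP-D3(BJ)/def2-SVP, 36.9 kcal/mol at B3LYP-D3(BJ)/6-31G(d), 43.7 kcal/mol at M06-2X/def2-TZVP, 39.7 kcal/mol at ωB97X-D/def2-TZVP and 41.1 kcal/mol at ωB97M-V/def2-TZVP. The blind forecast of 37.0 kcal/mol for the barrier in electronic energy above the minimum at the reactant end of the path at ωB97M-V/def2-TZVP//B3LYP-D3(BJ)/def2-SVP in the gas phase came out 4.1 kcal/mol too low. The calculation also arrives at a 6.3 kcal/mol reaction energy in electronic energy between the minima at the two ends of the path at ωB97M-V/def2-TZVP//B3LYP-D3(BJ)/def2-SVP in the gas phase.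

The geometry comes next, starting with the bond from which H9 departs. The optimised structures give H9-C9 at 1.09 Å at the reactant end of the path and H9-C9 at 1.24 Å at the transition state. The forecast of 1.35 Å for H9-C9 came out 0.11 Å too long. Turning to the bond that joins the formate group to C1, the calculation locates C1-O2 at 1.48 Å at the reactant end of the path and C1-O2 at 2.28 Å at the transition state. The forecast of 2.15 Å for C1-O2 came out 0.13 Å too short, which counts as a hit. On the receiving side, the saddle point has H9-O8 at 1.44 Å, and the path ends with H9-O8 at 0.99 Å at the product end of the path.

Distances are one measure of the saddle point; bond orders and charges are another. The charges are IAO charges and the bond orders are of Wiberg's kind, in the IAO basis, at B3LYP-D3(BJ)/def2-SVP. The bond order of C1-O2 at the transition state, 0.19, is smaller than that of H9-C9, 0.58. The forming link to O8 shows a bond order of 0.27 for H9-O8 at the transition state. Within the ring the saddle point has a bond order of 1.27 for C9-C1, a bond order of 1.52 for O2-C5 and a bond order of 1.44 for C5-O8. Atom by atom, the calculation sets a charge of -0.35 e on O2 at the reactant end of the path beside a charge of -0.53 e on O2 at the transition state. The other oxygen has a charge of -0.45 e on O8 at the reactant end of the path and a charge of -0.51 e on O8 at the transition state. For the migrating atom there is a charge of 0.15 e on H9 at the reactant end of the path against a charge of 0.26 e on H9 at the transition state.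

What remains is the look of the transition state. The path runs in one stage, and along the path H9-C9 and H9-O8 change together. C1-O2 is further along than H9-O8 at the transition state, and at the transition state, H9-C9 is less advanced than C1-O2. C1-O2 stands at 78% of its change in bond order at the transition state. H9-C9 stands at 41% of its change in bond order, and H9-O8 stands at 34% of its change in bond order. The three forming and breaking bonds have made 51% of their change in bond order on average. The blind forecast that the transition state would be central holds: this is a central transition state.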